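`CC(C)/[CH:9]=[S+:6]/[O-:4].C/[CH:5]=[CH:1]\c1ccoc1>>CC(C)[C@@H:9]1[S:6][O:4][C@H:5](C)[C@@H:1]1c1ccoc1`

`CC(C)/[CH:9]=[S+:6]/[O-:4].C/[CH:5]=[CH:1]\C(F)(F)F>>CC(C)[C@H:9]1[S:6][O:4][C@@H:5](C)[C@H:1]1C(F)(F)F`

One class holds both reactions shown: taken from left to right as drawn, either one is a 1,3-dipolar cycloaddition of a sulfine (a thiocarbonyl oxide) to an alkene.

The 3-furyl member and the trifluoromethyl member share one left-hand molecule, the sulfine, in which C9 bears an isopropyl group and a double bond to S6, and S6 bears O4. S6 carries a formal positive charge and O4 a formal negative charge. The partner in each member is an alkene with a double bond between C1 and C5 and a methyl group on C5. The right-hand side of each member is one molecule, a five-membered ring of C9, S6, O4, C5 and C1. This ring has two bonds that the left-hand side lacks, C9-C1 and O4-C5. C9-S6 drops to a single bond, C1-C5 drops to a single bond, and the formal charges on S6 and O4 are gone. The one group that is changed stands on C1: a 3-furyl group, joined through a ring carbon, in the 3-furyl member, and a trifluoromethyl group in the trifluoromethyl member. On the left-hand side this group sits directly on C1, an alkene carbon. On the right-hand side it sits directly on C1 again, a ring carbon bonded to both C9 and C5.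

Structures are not part of the comparison: reactants and products are those optimised at B3LYP-D3(BJ)/def2-SVP for both levels; a difference of 1.0 kcal/mol or less is too close to call; above that, the lower reaction energy is the more negative or less positive one; both reaction energies are defined alike: the difference between the separate, relaxed molecules of the two sides, with the left-hand side subtracted; only the level changes; the reaction energies stay electronic and in the gas phase. At B3LYP-D3(BJ)/def2-SVP the reaction energy of the 3-furyl member is -45.0 kcal/mol and that of the trifluoromethyl member -44.9 kcal/mol: too close to call, the difference being 0.1 kcal/mol. The 3-furyl member's reaction energy at B3LYP-D3(BJ)/def2-TZVP amounts to -26.7 kcal/mol, the trifluoromethyl member's to -24.1 kcal/mol: the 3-furyl member is lower in reaction energy by 2.6 kcal/mol. Subtracting the 3-furyl member's reaction energy from the trifluoromethyl member's gives the energy of a formal exchange: the trifluoromethyl member's reaction forwards, the 3-furyl member's backwards. Putting B3LYP-D3(BJ)/def2-TZVP in place of B3LYP-D3(BJ)/def2-SVP shifts the 3-furyl member's reaction energy by +18.3 kcal/mol and the trifluoromethyl member's by +20.8 kcal/mol; the difference between the two changes by 2.5 kcal/mol, from +0.1 kcal/mol to +2.6 kcal/mol. The count for this class covers 480 pairs built from 376 reactions: by size, reaction energies shift by 18.3 kcal/mol in the median and differences change by 0.6 kcal/mol; eight in ten differences change by no more than 1.5 kcal/mol; a lower member is named at B3LYP-D3(BJ)/def2-SVP in 374 pairs; at B3LYP-D3(BJ)/def2-TZVP that member stays lower in 329, gives way in 2, and the call is too close in 43; the pairs counted for the class include this pair. In the case of one more pair from this class, the difference at B3LYP-D3(BJ)/def2-SVP serves as the estimate at B3LYP-D3(BJ)/def2-TZVP, to within 1.5 kcal/mol eight times out of ten; in 329 of the 374 ranked pairs the lower member stays the same; one reaction energy alone shifts by 18.3 kcal/mol in the median, at least double the 0.6 kcal/mol of a difference; whether either level is right in itself, these counts do not say. For this pair the rule is off by 2.5 kcal/mol, a miss outside the 1.5 kcal/mol that covers eight pairs in ten; and a ranking is possible at B3LYP-D3(BJ)/def2-TZVP (the 3-furyl member lower) but not at B3LYP-D3(BJ)/def2-SVP.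

How often such an estimate holds was counted on some computed cases of the class; for further cases it may hold less often.

On the same geometries the more reliable ωB97M-V/def2-TZVP gives reaction energies of -37.8 kcal/mol for the 3-furyl member and -35.1 kcal/mol for the trifluoromethyl member.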